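`C[C:7]1(C)[S:3][CH:2]=[CH:1][CH:4]=[C:8]1C(F)F`

Two methyl groups sit on C7, the saturated ring carbon bonded to S3, and the difluoromethyl group sits on C8, the ring carbon next to it. The other ring neighbour of S3 is C2, and the atoms C2, C1, C4 and C8 carry the two ring double bonds of the six-membered ring. The step as drawn is `C[C:7]1(C)[S:3][CH:2]=[CH:1][CH:4]=[C:8]1C(F)F>>C[C:7](C)=[C:8](C(F)F)/[CH:4]=[CH:1]\[CH:2]=[S:3]`. As drawn, from left to right, this step is a six-electron ring opening of a 2H-thiopyran, in which the bond from sulfur to the saturated ring carbon breaks, to an open-chain thiocarbonyl compound with a cis middle double bond. In the drawing, S3-C7 breaks. S3-C2 rises to a double bond, C7-C8 rises to a double bond and C4-C1 rises to a double bond, while C8-C4 drops to a single bond and C1-C2 drops to a single bond.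

From the structures, no charge separation would be needed along the way. The forecaster reasoned that a tetrasubstituted alkene at C7-C8 should lower the barrier. The forecaster argued that the thiocarbonyl pi bond would be weak beside the sulfur-carbon sigma bond lost, so the open form should lie uphill. The forecaster thought that the difluoromethyl group would have a small effect on the energetics. The forecaster expected loss of cyclic conjugation through sulfur to add a further cost, but was mistaken in taking the conjugation to be cyclic, since the saturated C7 interrupts it. The forecaster concluded that the opening would be endothermic but not prohibitive.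

The setting, unless another is named: electronic energy, ωB97M-V/def2-TZVP//B3LYP-D3(BJ)/def2-SVP, the gas phase, with a barrier measured from the reactant at its lowest located minimum. For the ring opening, the calculation finds a 32.3 kcal/mol barrier above the reactant at its lowest located minimum, in electronic energy at ωB97M-V/def2-TZVP//B3LYP-D3(BJ)/def2-SVP in the gas phase. The blind forecast of 31.0 kcal/mol for the barrier in electronic energy above the reactant at its lowest located minimum at ωB97M-V/def2-TZVP//B3LYP-D3(BJ)/def2-SVP in the gas phase turned out 1.3 kcal/mol too low, which counts as a hit.

The next kinds of energy start with a 30.8 kcal/mol barrier above the reactant at its lowest located minimum, in electronic energy with zero-point energy at ωB97M-V/def2-TZVP//B3LYP-D3(BJ)/def2-SVP in the gas phase. Then comes a 30.9 kcal/mol barrier above the reactant at its lowest located minimum, in enthalpy at ωB97M-V/def2-TZVP//B3LYP-D3(BJ)/def2-SVP in the gas phase. The saddle point further shows a 30.2 kcal/mol barrier above the reactant at its lowest located minimum, in free energy (harmonic, 1 atm) at ωB97M-V/def2-TZVP//B3LYP-D3(BJ)/def2-SVP in the gas phase. The treatment of the low modes gives a 30.3 kcal/mol barrier above the reactant at its lowest located minimum, in free energy (low modes after Grimme, 1 atm) at ωB97M-V/def2-TZVP//B3LYP-D3(BJ)/def2-SVP in the gas phase. The standard state of a free energy is the reference condition for each species, for a dissolved species a fixed concentration. With that choice the step has a 30.2 kcal/mol barrier above the reactant at its lowest located minimum, in free energy (harmonic, 1 M) at ωB97M-V/def2-TZVP//B3LYP-D3(BJ)/def2-SVP in the gas phase. Its low-mode counterpart is a 30.3 kcal/mol barrier above the reactant at its lowest located minimum, in free energy (low modes after Grimme, 1 M) at ωB97M-V/def2-TZVP//B3LYP-D3(BJ)/def2-SVP in the gas phase.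

The level of the geometries offers the same comparison. The barrier, counted from the reactant at its lowest located minimum, falls by 1.5 kcal/mol when electronic energy with zero-point energy takes the place of electronic energy at B3LYP-D3(BJ)/def2-SVP in the gas phase. The barrier, counted from the reactant at its lowest located minimum, falls by 1.4 kcal/mol when enthalpy takes the place of electronic energy at B3LYP-D3(BJ)/def2-SVP in the gas phase. The barrier, counted from the reactant at its lowest located minimum, falls by 2.1 kcal/mol when free energy (harmonic, 1 atm) takes the place of electronic energy at B3LYP-D3(BJ)/def2-SVP in the gas phase. The barrier, counted from the reactant at its lowest located minimum, falls by 2.0 kcal/mol when free energy (low modes after Grimme, 1 atm) takes the place of electronic energy at B3LYP-D3(BJ)/def2-SVP in the gas phase.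

Other levels can be applied to the same structures. On the geometries optimised at B3LYP-D3(BJ)/def2-SVP, the saddle point's and those of the minima on both sides, the barrier in electronic energy above the reactant at its lowest located minimum in the gas phase comes to 25.2 kcal/mol at B3LYP-D3(BJ)/def2-SVP, 24.6 kcal/mol at B3LYP-D3(BJ)/6-31G(d), 31.0 kcal/mol at M06-2X/6-31G(d), 29.6 kcal/mol at PBE0-D3(BJ)/def2-SVP and 32.3 kcal/mol at ωB97M-V/def2-TZVP. Set against the level of the geometries, from B3LYP-D3(BJ)/def2-SVP to B3LYP-D3(BJ)/6-31G(d)//B3LYP-D3(BJ)/def2-SVP the barrier, counted from the reactant at its lowest located minimum, moves by 0.6 kcal/mol: the two values count as about the same; both barriers are in electronic energy in the gas phase. From B3LYP-D3(BJ)/def2-SVP to M06-2X/6-31G(d)//B3LYP-D3(BJ)/def2-SVP the barrier, counted from the reactant at its lowest located minimum, rises by 5.8 kcal/mol; both barriers are in electronic energy in the gas phase. From B3LYP-D3(BJ)/def2-SVP to PBE0-D3(BJ)/def2-SVP//B3LYP-D3(BJ)/def2-SVP the barrier, counted from the reactant at its lowest located minimum, rises by 4.4 kcal/mol; both barriers are in electronic energy in the gas phase.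

What remains is where the step leads. The ring opening has a 22.9 kcal/mol reaction energy between the reactant and the product, each at its lowest located minimum, in electronic energy at ωB97M-V/def2-TZVP//B3LYP-D3(BJ)/def2-SVP in the gas phase. The blind forecast of 12.0 kcal/mol for the reaction energy in electronic energy between the reactant and the product, each at its lowest located minimum at ωB97M-V/def2-TZVP//B3LYP-D3(BJ)/def2-SVP in the gas phase turned out 10.9 kcal/mol too low. The step also has a 28.1 kcal/mol reaction energy between the minima at the two ends of the path, in electronic energy at ωB97M-V/def2-TZVP//B3LYP-D3(BJ)/def2-SVP in the gas phase. Its counterpart is a 22.9 kcal/mol reaction energy between the minima at the two ends of the path, in electronic energy at B3LYP-D3(BJ)/def2-SVP in the gas phase.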